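The reaction as drawn is `C[Si:8](C)(C)[N:5](c1cccc(F)c1)[CH:2]=[O:1]>>C[Si:8](C)(C)[O:1]/[CH:2]=[N:5]/c1cccc(F)c1`, and three groups sit on N5 of its reactant: the trimethylsilyl group through Si8, a phenyl ring with fluorine meta to the ring carbon bonded to N5, and the formyl group through C2. As drawn, from left to right, this step is a 1,3-shift of a silyl group from nitrogen to oxygen. Both structures are neutral, with no formal charge on any atom, and they are isomers of each other. In the reactant, Si8 bears three methyl groups, and its fourth bond is the one to N5. C2 bears one hydrogen, a single bond to N5 and a double bond to O1. O1 is a terminal atom, with C2 as its one bonded neighbour. N5 carries no hydrogen. In the chain Si8, N5, C2, O1, the two end atoms share no bond in the reactant, and N5 and C2 stand between them. Four bonds change in this step. The new bond Si8-O1 forms. Si8-N5 breaks. N5-C2 rises to a double bond. C2-O1 drops to a single bond. The three methyl groups stay on Si8, the hydrogen stays on C2, and the phenyl ring stays on N5, with the fluorine on the same ring carbon in both structures. In the product, O1 now bears Si8 and C2, C2 now bears its hydrogen and a double bond to N5, and N5 now bears C2 and the phenyl ring. Counted from the reactant at its lowest located minimum; in this class one molecule passes through the saddle point; all at B3LYP-D3(BJ)/def2-SVP in the gas phase, the geometries and harmonic frequencies too. Vibrations keep half a quantum each even at absolute zero: the zero-point energy; its change on the way to the saddle point goes into the barrier. In electronic energy 20.0 kcal/mol, with zero-point energy 19.7 kcal/mol: this reaction's correction comes to -0.3 kcal/mol. Four in five of 104 counted reactions of the class show a correction from -0.8 kcal/mol to -0.3 kcal/mol, median -0.5 kcal/mol. For a further reaction of the class: its electronic barrier less 0.5 kcal/mol, margin 0.3 kcal/mol: enough in at least four of five counted reactions. What the median correction gives here, 19.5 kcal/mol, misses the computed 19.7 kcal/mol by 0.2 kcal/mol: inside the margin.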